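Question: in the reaction `CO[C:6]([CH:3]=[CH2:2])=[CH2:9].FC(F)(F)[CH:8]=[O:7]>>CO[C:6]1=[CH:3][CH2:2][O:7][C@H:8](C(F)(F)F)[CH2:9]1`, is it the oxygen atom of the aldehyde group whose charge changes most toward the negative on the way to the transition state?

Answer. A butadiene bearing a methoxy group on an inner carbon meets an aldehyde that bears a trifluoromethyl group, and a six-membered ring with one oxygen atom closes. C9-C8 forms and C2-O7 forms. In the calculation, where the path begins, the two partners lie side by side in one complex.

The IAO charges on the labelled atoms, at B3LYP-D3(BJ)/def2-SVP, in e, each at the reactant end of the path, at the transition state and at the product end: C9 -0.38, -0.32, -0.28; C6 0.22, 0.27, 0.21; C3 -0.16, -0.20, -0.28; C2 -0.25, -0.15, -0.04; C8 0.22, 0.13, 0.06; O7 -0.35, -0.49, -0.40.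

O7 is the carbonyl oxygen of the aldehyde, joined to C8, the carbon that bears the trifluoromethyl group; among the labelled atoms O7 has become more negative by 0.14 e on the way to the transition state, more than any other. C2 is the methylene end of the vinyl group of the diene, next to C3, and in the product it is joined to the ring oxygen; among the labelled atoms C2 has become more positive by 0.10 e on the way to the transition state, more than any other.

Once more in the order reactant end of the path, transition state, product end, the bonds that change have these Wiberg orders (IAO basis, at B3LYP-D3(BJ)/def2-SVP): C9-C8 0.05, 0.50, 0.98; C2-O7 0.01, 0.19, 0.94; C6-C3 1.07, 1.24, 1.75; C9-C6 1.72, 1.32, 1.00; C3-C2 1.91, 1.66, 1.02; C8-O7 1.92, 1.49, 0.98.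

C9 is the methylene carbon on C6, the carbon with the methoxy group, and C8 is the aldehyde carbon; among the bonds that form or break the one furthest along at the transition state is C9-C8, which forms, at 49% of its change in bond order; the one least far along is C2-O7, which forms, at 20%. C9-C8 makes up 81% of the stretching of the two forming bonds in the transition state's imaginary mode (409i cm-1): the largest share. Reactant end of the path, transition state, product end: in that order, the sum of the Wiberg orders of the changing bonds that end at one atom: O7 (C2-O7 and C8-O7): 1.93, 1.68, 1.92, the transition state's the lowest of the three; C2 (C2-O7 and C3-C2): 1.92, 1.85, 1.96, the transition state's neither the lowest nor the highest of the three by as much as 0.10.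

For the ring closure through C9-C8 and C2-O7 the computed saddle point has a barrier in electronic energy above the separated molecules at ωB97M-V/def2-TZVP//B3LYP-D3(BJ)/def2-SVP in the gas phase that comes to 13.2 kcal/mol.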